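Let us put the step on the board as it is drawn: `COC(=O)C[C@@H:4](C)[c:3]1[n:6][o:2][c:8](=O)[o:5]1>>COC(=O)C[C@@H:4](C)[N:6]=[C:3]=[O:5].O=[C:8]=[O:2]`. The forecaster reasoned that the weakest link in the ring would be N6-O2. As drawn, from left to right, this step is a loss of carbon dioxide from a dioxazolone to an isocyanate (the Lossen type).

Let us read the drawing slowly, because everything that follows starts from it. The ring as drawn has five atoms, and a single side chain hangs from it. C3 carries the secondary carbon C4, which bears a methyl group and a methylene leading to the ester group. Going round the ring, N6 is bonded to O2, O2 to C8, C8 to O5, and O5 closes back onto C3. C8 also bears a carbonyl oxygen. On the right of the arrow, N6, C3 and O5 stand in the isocyanate, and C8 and O2 leave as carbon dioxide. So C4-C3, N6-O2 and C8-O5 break, and C4-N6 forms.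

Now we follow the forecaster's line. N6-O2 should already be strongly stretched at the transition state. The forecaster reasoned that C8-O5 would lengthen only once N6-O2 had largely given way. C8 should therefore still be held by O5 at that point. The forecaster pictured the transition state roughly midway between reactant and products. It reasoned from the ring and from carbon dioxide as the leaving fragment to a figure for the barrier.

Now we turn to the calculation. What follows is electronic energy at ωB97M-V/def2-TZVP on geometries from B3LYP-D3(BJ)/def2-SVP in the gas phase wherever nothing else is named, with each barrier counted from the minimum at the reactant end of the path. For the climb out of the dioxazolone, the calculation gives a barrier of 41.5 kcal/mol in electronic energy above the minimum at the reactant end of the path at ωB97M-V/def2-TZVP//B3LYP-D3(BJ)/def2-SVP in the gas phase. The blind forecast of 31.0 kcal/mol for the barrier in electronic energy above the minimum at the reactant end of the path at ωB97M-V/def2-TZVP//B3LYP-D3(BJ)/def2-SVP in the gas phase was 10.5 kcal/mol too low. Across the whole step we have a reaction energy in electronic energy between the minima at the two ends of the path at ωB97M-V/def2-TZVP//B3LYP-D3(BJ)/def2-SVP in the gas phase that comes to -42.8 kcal/mol.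

At the saddle point itself we find a single imaginary frequency of 409i cm-1. Which motions carry that mode? Of the stretching of the four forming and breaking bonds in the imaginary mode, N6-O2 makes up 46%, and of the stretching of the four forming and breaking bonds in the imaginary mode, C8-O5 makes up 38%.

Let us take the ring's nitrogen-oxygen bond: we go from N6-O2 at 1.41 Å at the reactant end of the path to N6-O2 at 1.93 Å at the transition state. The forecast of 1.95 Å for N6-O2 was 0.02 Å too long, which counts as a hit. On the other side of the ring, we go from C8-O5 at 1.38 Å at the reactant end of the path to C8-O5 at 2.17 Å at the transition state. The forecast of 1.52 Å for C8-O5 was 0.65 Å too short. The migrating carbon goes from C4-C3 at 1.49 Å at the reactant end of the path to C4-C3 at 1.58 Å at the transition state, beside C4-N6 at 2.22 Å, and we end with C4-N6 at 1.44 Å at the product end of the path.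

How far has each bond come by then? By bond order is meant the Wiberg bond order in the IAO basis, by charge the IAO charge, at B3LYP-D3(BJ)/def2-SVP. N6-O2 stands at 65% of its change in bond order at the transition state, and C8-O5 stands at 82% of its change in bond order. For the migrating carbon, C4-N6 stands at 13% of its change in bond order, and C4-C3 stands at 20% of its change in bond order. Elsewhere in the ring the optimised structure has C3-O5 with a bond order of 1.51 and O2-C8 with a bond order of 1.69. On average the four forming and breaking bonds stand at 45% of their change in bond order, with a synchronicity of 0.58 at the transition state. The path has a single stage. The blind forecast that the transition state would be central holds: the saddle point is central.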